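A: Start from the drawing, `C/[C:1](O[CH2:3][CH:5](O)[CH3:6])=[N:7]/O`. C1 carries a methyl group, an ether oxygen and a double bond to N7, and N7 bears a hydroxyl group. The ether oxygen leads on to the methylene C3, then to C5, which holds a hydroxyl group and the methyl carbon C6. H6 is one of the hydrogens on C6.

B: And the products?

A: `O[CH:5]=[CH2:6]` and `C[C:1]1([NH:7]O)O[CH2:3]1`. The chain is cut between the methylene and the carbinol carbon: C5-C3 breaks. C3 is still tied to the ether oxygen, and C3-C1 forms, so a three-membered ring of C1, oxygen and C3 closes in the second product.

B: Then the hydrogen has to travel as well.

A: Yes. C6-H6 breaks and N7-H6 forms. C5-C6 rises to a double bond, which leaves the enol fragment, and C1-N7 drops to a single bond.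

B: Count the atoms involved for me.

A: C1, C3, C5, C6, H6 and N7. At the saddle point the reacting atoms form a ring of six.

B: Where were the structures optimised?

A: The saddle point and the minima on both sides come from B3LYP-D3(BJ)/def2-SVP in the gas phase. The other two levels are single points on those structures.

B: Then my questions are plain. How high is the barrier at the geometry's own level? What does each of the other two levels make of it? State the convention before any value.

A: Throughout, energies are given in electronic energy at B3LYP-D3(BJ)/def2-SVP in the gas phase, unless something else is named, and a barrier is counted from the minimum at the reactant end of the path. For this step the calculation finds a 90.4 kcal/mol barrier in electronic energy above the minimum at the reactant end of the path at B3LYP-D3(BJ)/def2-SVP in the gas phase.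

B: What do the single points give?

A: The single points of the next level yield a 93.7 kcal/mol barrier in electronic energy above the minimum at the reactant end of the path at M06-2X/def2-TZVP//B3LYP-D3(BJ)/def2-SVP in the gas phase. The remaining level has a 95.0 kcal/mol barrier in electronic energy above the minimum at the reactant end of the path at ωB97M-V/def2-TZVP//B3LYP-D3(BJ)/def2-SVP in the gas phase.

B: And the energy between the two ends of the path?

A: At the geometry's own level there is a 41.8 kcal/mol reaction energy in electronic energy between the minima at the two ends of the path at B3LYP-D3(BJ)/def2-SVP in the gas phase. The two sets of single points come to a 36.2 kcal/mol reaction energy in electronic energy between the minima at the two ends of the path at M06-2X/def2-TZVP//B3LYP-D3(BJ)/def2-SVP in the gas phase and a 36.6 kcal/mol reaction energy in electronic energy between the minima at the two ends of the path at ωB97M-V/def2-TZVP//B3LYP-D3(BJ)/def2-SVP in the gas phase.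

B: What are the shifts of the barrier against the geometry's own level?

A: As computed, going from B3LYP-D3(BJ)/def2-SVP to M06-2X/def2-TZVP//B3LYP-D3(BJ)/def2-SVP, in electronic energy in the gas phase, raises the barrier, counted from the minimum at the reactant end of the path, by 3.3 kcal/mol. For the other level, going from B3LYP-D3(BJ)/def2-SVP to ωB97M-V/def2-TZVP//B3LYP-D3(BJ)/def2-SVP, in electronic energy in the gas phase, raises the barrier, counted from the minimum at the reactant end of the path, by 4.6 kcal/mol.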